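On seeing `[H]/N=C\C(=O)N=C` and `C=N`, the forecaster pictured a cyclic group transfer in which all changes would happen in one event. The structures themselves fix what has to change. The whole step reads `[H]/N=[CH:3]\[C:5](=O)[N:6]=[CH2:1].N=[CH2:9]>>O=[C:5]=[N:6][CH3:1].[H]/N=[CH:9]\[CH:3]=N/[H]`. In the reactants H9 sits on C9 of `N=[CH2:9]`, and C3 is bonded to the carbonyl carbon C5 of `[H]/N=[CH:3]\[C:5](=O)[N:6]=[CH2:1]`. In the products the former H9 sits on C1 of `O=[C:5]=[N:6][CH3:1]`, and C3 is bonded to C9 in `[H]/N=[CH:9]\[CH:3]=N/[H]`. Four bonds are therefore involved as drawn: C3-C9 forms, C1-H9 forms, H9-C9 breaks and C5-C3 breaks. The reacting atoms H9, C1, N6, C5, C3 and C9 make up a ring of six atoms at the transition state.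

The forecaster reasoned that the acyl group would make C3 receptive to attack by C9. It thought that the lone pair on N6 would support C5 as that carbon gives up C3, and that this should ease the cleavage of the carbon-carbon bond. The forecaster argued that a carbon-carbon bond to an acyl carbon should nonetheless be costly to cleave. It reasoned that the hydrogen would have to leave a carbon and not a heteroatom, so the barrier was expected to stay high. The forecaster judged that making and breaking of bonds would balance to a like degree, and it assumed that the energy change would be small. From these two points the forecaster concluded that the transition state would be central. The new carbon-carbon contact was expected to be long there, and the H9-C9 bond was expected to be stretched only in part.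

Bond orders (Wiberg, IAO basis) and IAO charges are ours, at B3LYP-D3(BJ)/def2-SVP on the geometries of the RGD1 data set. The saddle point and the energies are that set's own: electronic energies at B3LYP-D3/TZVP in the gas phase, each side as the set optimised it, each molecule on its own. The set assigned the saddle point to this reaction with a trained classifier, and it reports no path followed from it at a DFT level.

The geometry of the six-membered ring comes next. The saddle point shows lengths of 2.29 Å for C3-C9 and 1.21 Å for C1-H9 and 1.60 Å for H9-C9 and 1.75 Å for C5-C3 at the transition state. For the hydrogen between its two carbons, C1-H9 at the transition state, 1.21 Å, is shorter than H9-C9, 1.60 Å. The bond orders describe the two forming contacts: the bond order of C1-H9 at the transition state, 0.67, is larger than that of C3-C9, 0.24. On the two breaking bonds, the bond order of C5-C3 at the transition state, 0.63, is larger than that of H9-C9, 0.26. The two bonds of the ring that stay in place also respond, and the calculation gives a bond order of 1.22 for C1-N6 at the transition state and a bond order of 1.44 for N6-C5.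

Each bond's share of its change between reactant and product can be read at the saddle point. For the hydrogen transfer, H9-C9 has made 72% of its change in bond order, and C1-H9 has made 70% of its change in bond order. For the two carbon-carbon bonds, C3-C9 has made 24% of its change in bond order, and C5-C3 has made 32% of its change in bond order. Among the forming bonds, at the transition state, C1-H9 is further along than C3-C9. Among the breaking bonds, H9-C9 is further along than C5-C3 at the transition state. Over the whole set, on average the four forming and breaking bonds stand at 49% of their change in bond order at the transition state. The calculation also gives a synchronicity of 0.71 at the transition state. The charges at the hydrogen and its acceptor carbon are a charge of 0.11 e on H9 at the transition state and a charge of -0.21 e on C1.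

The energies come after the geometry. The calculation gives a barrier of 65.4 kcal/mol above the separate reactants. Between the two sides it gives a reaction energy that comes to -22.6 kcal/mol. At this level, the calculation puts the step further downhill than the forecaster's guess of a small energy change. For the back reaction it gives a reverse barrier of 88.0 kcal/mol above the separate products.

The verdicts can now be taken item by item. On the position of the saddle point: the blind forecast that the transition state would be central holds: the transition state is central. On the new carbon-carbon contact: the blind forecast of 2.20 Å for C3-C9 at the transition state came out 0.09 Å too short, which counts as a hit. On the bond from the hydrogen to its donor carbon: the forecast of 1.35 Å for H9-C9 came out 0.25 Å too short. On the height of the saddle point: the blind forecast of 38.0 kcal/mol for the barrier came out 27.4 kcal/mol too low.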